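Which groups sit on the reacting atoms has to be known first, and the drawing answers: `N#CCS(=O)(=O)[N:6]=[S@@:5](c1ccccc1)[CH2:9][CH:2]=[CH2:1]>>N#CCS(=O)(=O)[N:6]([CH2:1][CH:2]=[CH2:9])[S:5]c1ccccc1`. On the left, S5 bears the phenyl ring, N6 and the allyl chain through C9. N6 carries a sulfonyl group, and the carbon on that sulfur holds the cyano group. C1 is the methylene end of the chain, double-bonded to C2, and C2 is joined to C9.

What changes between the two sides? On the right, N6 is bonded to C1, while S5 keeps N6 and the phenyl ring. So C1-N6 forms and C9-S5 breaks. C2-C9 rises to a double bond, and C1-C2 and S5-N6 each drop to a single bond.

The step drawn here, read from left to right, is a [2,3] rearrangement of an allyl sulfilimine to an N-allyl sulfenamide.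

A sceptic wants to know where the structures come from. The saddle point and the minima on both sides were optimised at B3LYP-D3(BJ)/def2-SVP, and each other level named below is a single point on those structures. Three things are open. How far does the barrier shift with the level? Which way does it shift at each one? And what becomes of the reaction energy?

The level is B3LYP-D3(BJ)/def2-SVP in the gas phase, the energies are given in electronic energy and a barrier is counted from the reactant at its lowest located minimum, unless something else is named.

Start with the shifts, and take the levels in turn. What does B3LYP/def2-SVP do? From B3LYP-D3(BJ)/def2-SVP to B3LYP/def2-SVP//B3LYP-D3(BJ)/def2-SVP the barrier, counted from the reactant at its lowest located minimum, moves by 0.7 kcal/mol: the two values count as about the same; both barriers are in electronic energy in the gas phase.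

What does PBE0-D3(BJ)/def2-SVP do? From B3LYP-D3(BJ)/def2-SVP to PBE0-D3(BJ)/def2-SVP//B3LYP-D3(BJ)/def2-SVP the barrier, counted from the reactant at its lowest located minimum, rises by 2.8 kcal/mol; both barriers are in electronic energy in the gas phase.

And ωB97M-V/def2-TZVP, whose name carries another functional and another basis set? From B3LYP-D3(BJ)/def2-SVP to ωB97M-V/def2-TZVP//B3LYP-D3(BJ)/def2-SVP the barrier, counted from the reactant at its lowest located minimum, rises by 9.6 kcal/mol; both barriers are in electronic energy in the gas phase.

A shift alone leaves the reader asking what the barriers themselves are. Keeping the structures of the saddle point and of the minima on both sides as B3LYP-D3(BJ)/def2-SVP gave them, the barrier in electronic energy above the reactant at its lowest located minimum in the gas phase is 9.4 kcal/mol at B3LYP-D3(BJ)/def2-SVP, 10.1 kcal/mol at B3LYP/def2-SVP, 12.2 kcal/mol at PBE0-D3(BJ)/def2-SVP and 19.0 kcal/mol at ωB97M-V/def2-TZVP.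

What about the other end of the path, the product? The optimised structures come with a reaction energy that comes to -24.8 kcal/mol between the reactant and the product, each at its lowest located minimum, in electronic energy at B3LYP-D3(BJ)/def2-SVP in the gas phase. Next stands a reaction energy that comes to -25.7 kcal/mol between the reactant and the product, each at its lowest located minimum, in electronic energy at B3LYP/def2-SVP//B3LYP-D3(BJ)/def2-SVP in the gas phase. The third entry is a reaction energy that comes to -24.7 kcal/mol between the reactant and the product, each at its lowest located minimum, in electronic energy at PBE0-D3(BJ)/def2-SVP//B3LYP-D3(BJ)/def2-SVP in the gas phase. The remaining single point brings a reaction energy that comes to -16.0 kcal/mol between the reactant and the product, each at its lowest located minimum, in electronic energy at ωB97M-V/def2-TZVP//B3LYP-D3(BJ)/def2-SVP in the gas phase.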